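Which bonds have to be made and broken, atom by atom, in `CC(=O)[C:5]#[N+:8][O-:6].C[C:7]#[C:2]C#N>>CC(=O)[c:5]1[n:8][o:6][c:2](C#N)[c:7]1C`, and how does this step stand within its class?

As drawn, from left to right, this step is a 1,3-dipolar cycloaddition of a nitrile oxide to an alkyne.

Two bonds form, C5-C7 and O6-C2. No bond breaks as drawn. The left-hand molecule is the nitrile oxide: C5 carries an acetyl group and is triply bonded to N8, which bears a formal positive charge, and N8 is singly bonded to O6, which bears a formal negative charge. The second molecule is the alkyne, a nitrile in which C7 carries a methyl group, C2 carries a cyano group, and C7 and C2 are triply bonded. The one product is an isoxazole, a five-membered ring of one oxygen, one nitrogen and three carbons. Its ring runs O6, N8, C5, C7, C2 and back to O6: three atoms from the nitrile oxide, two from the alkyne. The triple bonds C5-N8 and C7-C2 of the two reactants are ring bonds on the product side. The formal charges on N8 and O6 are gone.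

The comparison is of electronic energies in the gas phase; reaction energies are differences between the separate, relaxed molecules of the two sides; the geometries come from B3LYP-D3(BJ)/def2-SVP and stay the same at both levels. At B3LYP-D3(BJ)/def2-SVP this step's reaction energy is -75.5 kcal/mol; at ωB97M-V/def2-TZVP it is -81.6 kcal/mol: a shift of -6.1 kcal/mol. Within the class, over 231 counted steps, the shift has its median at -3.5 kcal/mol; -4.5 kcal/mol to -2.6 kcal/mol holds eight of ten; this step, one of those counted, lies under that span. With a further step of this class in hand, take 3.5 kcal/mol off its reaction energy at B3LYP-D3(BJ)/def2-SVP to estimate the one at ωB97M-V/def2-TZVP, usually to within 1.0 kcal/mol (how far the span above reaches from its median); the margin tells how well the one level can stand in for the other in this class, not how accurate either is. On this step: -75.5 kcal/mol less 3.5 kcal/mol gives -79.0 kcal/mol, where ωB97M-V/def2-TZVP gives -81.6 kcal/mol, 2.6 kcal/mol away, outside the margin.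

How often such an estimate holds was counted on some computed cases of the class; for further cases it may hold less often.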